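`C[c:5]1[o:2][nH][c:6](=O)[c:9]1N`

As drawn, both reactants are five-membered rings in which C5 carries a methyl group and is joined to the ring oxygen O2, C6 is the carbonyl carbon, and C9 lies between C5 and C6. The amino member is `Cc1o[nH]c(=O)c1N` and the methyl member is `Cc1o[nH]c(=O)c1C`. The step written for the amino case is `C[c:5]1[o:2][nH][c:6](=O)[c:9]1N>>C[C:5]#[C:9]N.O=[C:6]1N[O:2]1`. A new bond C6-O2 forms, C6-C9 breaks and C5-O2 breaks, and the four reacting atoms make up a four-membered ring at the transition state. The products are an alkyne built on C5 and C9 and a three-membered ring that holds C6 and O2. The one group that varies stands on C9, an atom that gives up a bond and is the direct neighbour of C5.

The forecaster reasoned that a lone pair on the nitrogen at C9 would feed electron density through the C5-C9 link toward C5 and would ease the departure of O2. It reasoned that the same donation would steady the developing triple bond, whereas a methyl group should offer only weak help. The forecaster judged that conjugation of the amino group with the carbonyl would stabilise the reactant and would cancel part of the gain, but was mistaken about that conjugation, since the amino lone pair delocalises onto C5 and not into the carbonyl. It expected the effect at the transition state to be the larger one.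

On conventions, what follows is electronic energy at ωB97M-V/def2-TZVP on geometries from B3LYP-D3(BJ)/def2-SVP in the gas phase wherever nothing else is named, with each barrier counted from the minimum at the reactant end of the path. The calculation finds that the barrier in electronic energy above the minimum at the reactant end of the path at ωB97M-V/def2-TZVP//B3LYP-D3(BJ)/def2-SVP in the gas phase of the amino member lies 2.2 kcal/mol below that of the methyl member. On the order of the two barriers: the blind forecast that the amino member would have the lower barrier holds: the barrier in electronic energy above the minimum at the reactant end of the path at ωB97M-V/def2-TZVP//B3LYP-D3(BJ)/def2-SVP in the gas phase for the amino member, 105.4 kcal/mol, is lower than that for the methyl member, 107.6 kcal/mol. On the size of the gap: the blind forecast of 4.0 kcal/mol for the gap by which the amino member would lie below the other, both barriers taken in electronic energy above the minimum at the reactant end of the path at ωB97M-V/def2-TZVP//B3LYP-D3(BJ)/def2-SVP in the gas phase, came out 1.8 kcal/mol too large, which counts as a hit.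

The transition states can now be taken bond by bond; by bond order is meant the Wiberg bond order in the IAO basis, by charge the IAO charge, at B3LYP-D3(BJ)/def2-SVP. The donation argument was aimed at C5. The bond to ask about there is C5-O2: the calculation gives that C5-O2 at the transition state of the methyl member, 2.26 Å, is shorter than that bond at the transition state of the amino member, 2.30 Å. For the closing bond, C6-O2 at the transition state of the methyl member, 1.52 Å, is longer than that bond at the transition state of the amino member, 1.48 Å. The bond at the substituted carbon appears as C6-C9 measuring 1.66 Å at the transition state of the amino member and as C6-C9 measuring 1.69 Å at the transition state of the methyl member. Within the amino member, C5-O2 is further along than C6-O2 at the transition state of the amino member, and C6-O2 is further along than C6-C9 at the transition state of the amino member. In its partner, at the transition state of the methyl member, C6-O2 is less advanced than C5-O2, and at the transition state of the methyl member, C6-O2 is further along than C6-C9. As to position along the path, the transition state is late in both members. At the end of the step, the calculation gives that the reaction energy in electronic energy between the minima at the two ends of the path at ωB97M-V/def2-TZVP//B3LYP-D3(BJ)/def2-SVP in the gas phase for the methyl member, 69.6 kcal/mol, is lower than that for the amino member, 71.1 kcal/mol.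

The charges on the reacting carbons remain. For the carbonyl carbon, the charge on C6 at the transition state of the methyl member, 0.54 e, and that at the transition state of the amino member, 0.53 e, are about the same. At the substituted carbon, the charge on C9 at the transition state of the amino member, 0.07 e, is more positive than that at the transition state of the methyl member, -0.03 e. At its neighbour, the charge on C5 at the transition state of the amino member, 0.12 e, is more negative than that at the transition state of the methyl member, 0.19 e. Which charge goes with the barrier in this pair?

In this pair the lower barrier in electronic energy above the minimum at the reactant end of the path at ωB97M-V/def2-TZVP//B3LYP-D3(BJ)/def2-SVP in the gas phase goes with the less positive charge on C5 at the transition state.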